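`C1COC(/[N:6]=[CH:3]/[CH:8]=[CH:7]\[O:1][SiH3:9])O1`

A silyl group sits on O1 and a dioxolane ring sits on N6 in the reaction as drawn, `C1COC(/[N:6]=[CH:3]/[CH:8]=[CH:7]\[O:1][SiH3:9])O1>>C1COC([N:6]([SiH3:9])/[CH:3]=[CH:8]\[CH:7]=[O:1])O1`. The step drawn here, read from left to right, is a 1,5-shift of a silyl group from oxygen to nitrogen. In the reactant, O1 stands on C7, which carries one hydrogen and a double bond to C8. C8 is joined by a single bond to C3, and C3 carries a double bond to N6, making an imine. O1 and C3 lie cis across the C8-C7 double bond as drawn. The remaining neighbour of N6 is a carbon of the five-membered ring, which has three carbons and two oxygens; this carbon lies between the two ring oxygens and bears one hydrogen. Si9 carries three hydrogens. The N6-Si9 bond forms and the O1-Si9 bond breaks. C7-O1 rises to a double bond, C8-C7 drops to a single bond, C3-C8 rises to a double bond and N6-C3 drops to a single bond. The product is an aldehyde at C7, and N6 now bears the silyl group, the ring carbon and C3. The geometries come from B3LYP-D3(BJ)/def2-SVP; the barriers, electronic energies in the gas phase, count from the reactant at its lowest located minimum. This step's barrier reads 20.1 kcal/mol at B3LYP/def2-SVP and 18.7 kcal/mol at B3LYP-D3(BJ)/def2-SVP, a move by -1.4 kcal/mol. Of its class 64 steps are computed alike: for them that move has a median of -1.5 kcal/mol, and eight of ten lie between -4.2 kcal/mol and -0.7 kcal/mol: this step lies inside that span. A median move of -1.5 kcal/mol against an allowance of 2.7 kcal/mol: on a next step of this class computed alike the median settles little; the barrier at B3LYP/def2-SVP with the median added came within that allowance of the barrier at B3LYP-D3(BJ)/def2-SVP in eight of ten or more of these steps. With nothing added this step's barriers at B3LYP/def2-SVP and at B3LYP-D3(BJ)/def2-SVP lie 1.4 kcal/mol apart; the sum with the median, 18.6 kcal/mol, is 0.1 kcal/mol off, within the allowance. The 64 steps counted include this step.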